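A: Start with `C=[CH:1]/[N:6]=[C:9](/O)[NH:7]O`. C1 is the inner carbon of a vinyl group and is bonded to N6. N6 is double-bonded to C9. C9 carries a hydroxyl group and N7, and N7 carries a hydrogen and a hydroxyl group of its own.

B: And the products?

A: `O[C:9]#[N:6]` and `C=[CH:1][NH:7]O`. The vinyl group ends up on N7, so N7-C1 forms. C1-N6 breaks and N7-C9 breaks. C9 and N6 stay joined in the fragment that keeps the hydroxyl group of C9, where they are drawn with a triple bond.

B: So the reacting atoms are C1, N6, C9 and N7, and they close a ring of four atoms at the transition state. Both hydroxyl groups keep their places. What would one expect from that picture?

A: The forecaster reasoned that N7 should reach C1 first, because it pictured N7 as the attacking partner. It thought that this attack would weaken C1-N6 and free N6. Only then should N7-C9 stretch, so the forecaster pictured an addition stage and after it an extrusion stage over a single saddle point.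

B: Where on the path would that saddle point sit?

A: The forecaster expected it midway in the changes at C1 but before N7-C9 has come apart, and it judged that to be central. The forecaster also argued that a four-centre shift at a vinyl carbon would be costly, since the migrating carbon should carry two partial bonds there.

B: Then let us walk the path. Conventions, please.

A: Two of them: by bond order is meant the Wiberg bond order in the IAO basis. Also, energies are given in electronic energy at B3LYP-D3(BJ)/def2-SVP in the gas phase, unless something else is named, and a barrier is counted from the minimum at the reactant end of the path.

B: Where do the four atoms stand at the reactant end of the stretch?

A: Look at the gap across the ring from N7 to C1 and at the two bonds still in place: at 1% of the stretch of the path in which the bonds change the electronic energy at B3LYP-D3(BJ)/def2-SVP in the gas phase is 26.9 kcal/mol above the minimum at the reactant end of the path, with N7-C1 at 2.34 Å (bond order 0.02), C1-N6 at 1.44 Å (1.04), N7-C9 at 1.40 Å (1.05).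

B: How do the two changes at C1 relate?

A: In the calculation, along the path N7-C1 and C1-N6 change together.

B: That leaves the link of N7 to C9.

A: On the sequence, the blind forecast that N7-C1 would change before N7-C9 along the path holds: along the path N7-C1 changes before N7-C9.

B: And the number of stages?

A: The forecast that the path would run in two stages does not hold: along the path the bonds change in one stage.

B: Location of the top?

A: As for where the saddle point sits, the forecast that the transition state would be central holds: judged by how far the bond changes have come, the transition state is central.

B: How high is it?

A: The path itself has a barrier in electronic energy above the minimum at the reactant end of the path at B3LYP-D3(BJ)/def2-SVP in the gas phase that comes to 84.8 kcal/mol. A single-point refinement on the same geometry yields a barrier in electronic energy above the minimum at the reactant end of the path at ωB97M-V/def2-TZVP//B3LYP-D3(BJ)/def2-SVP in the gas phase that comes to 81.7 kcal/mol.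

B: Against the height proposed beforehand?

A: For the height, the blind forecast of 45.0 kcal/mol for the barrier in electronic energy above the minimum at the reactant end of the path at B3LYP-D3(BJ)/def2-SVP in the gas phase lies 39.8 kcal/mol under the calculated value.

B: Finish at the product end. What remains between N7 and C9 there, and what has become of the vinyl carbon's two nitrogen contacts?

A: Near the end of the stretch, at 97% of the stretch of the path in which the bonds change the electronic energy at B3LYP-D3(BJ)/def2-SVP in the gas phase is 47.7 kcal/mol above the minimum at the reactant end of the path, with N7-C1 at 1.42 Å (bond order 1.04), C1-N6 at 2.59 Å (0.01), N7-C9 at 2.01 Å (0.19).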